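On the reacting atoms of `CCCC[N+:8]([B-:5](F)(F)[CH2:7][CH:4]=[CH2:3])=[CH2:2]>>CCCC[N:8]([B:5](F)F)[CH2:2][CH2:3][CH:4]=[CH2:7]`, a butyl group stands on N8, two fluorines stand on B5, and C2 and C3 are each the methylene end of a double bond.

The step drawn here, read from left to right, is a transfer of the allyl group from boron to the imine carbon within the adduct of an allylborane with an imine, over a ring of six, giving an aminoborane.

How are the atoms of the reactant joined? N8 carries a formal positive charge and is double-bonded to C2. B5 carries a formal negative charge and is bonded to N8 and to C7. C7 is a methylene group joined to C4, and C4, which bears one hydrogen, is double-bonded to C3.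

Which bonds change between these labelled atoms? C3-C2 forms, and C7-B5 breaks. C4-C7 rises to a double bond. C3-C4 drops to a single bond. N8-C2 drops to a single bond.

What shape do the reacting atoms take at the saddle point? C2, C3, C4, C7, B5 and N8 form a ring of six atoms, a boat.

What is new in the product? The carbon chain now runs from N8 through C2 and C3 to C4, with a methylene end at C7. B5 has three neighbours, N8 and two fluorines, and the formal charges are gone.

Both barriers are electronic energies in the gas phase, counted from the reactant at its lowest located minimum, on geometries from B3LYP-D3(BJ)/def2-SVP.

This step's barrier reads 11.3 kcal/mol at B3LYP-D3(BJ)/def2-SVP and 15.0 kcal/mol at ωB97M-V/def2-TZVP, a move by +3.7 kcal/mol. The median move among 192 steps of its class computed alike is +3.8 kcal/mol; eight of ten moves range from +2.8 kcal/mol to +4.7 kcal/mol: this step lies inside that span. On a next step computed alike the B3LYP-D3(BJ)/def2-SVP barrier and the class's median together estimate the barrier that ωB97M-V/def2-TZVP would give, allowance 1.0 kcal/mol: the sum lay that near in eight of ten or more of the steps counted. On this step itself the barrier at B3LYP-D3(BJ)/def2-SVP lies 3.7 kcal/mol from the one at ωB97M-V/def2-TZVP; the median added brings it to 15.1 kcal/mol, 0.1 kcal/mol away: within the allowance. This step belongs to the 192 steps counted.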